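The 4-acetylphenyl member: `CC(=O)c1ccc(/[C:4](=[CH:7]/[CH:8]=[N:9]/C)[CH3:3])cc1>>CC(=O)c1ccc([C:4](/[CH:7]=[CH:8]\[NH:9]C)=[CH2:3])cc1`. The nitro member: `C/[N:9]=[CH:8]/[CH:7]=[C:4](/[N+](=O)[O-])[CH3:3]>>C[NH:9]/[CH:8]=[CH:7]\[C:4]([N+](=O)[O-])=[CH2:3]`. Taken from left to right as drawn, each of the two reactions is a [1,5] sigmatropic shift of hydrogen from a methyl group, cis to the imine carbon and facing the lone pair of nitrogen, to the nitrogen of a 1-azadiene, giving a dienamine.

What stays the same in both members: the five-atom chain C3, C4, C7, C8, N9 and the hydrogen H3, with the same bonds changing in each, so I write them down once. On the left-hand side stands an imine whose carbon is joined to an alkene, with H3 on the methyl carbon C3 at the other end of the chain and a methyl group on N9. On the right-hand side stands a dienamine, with the former H3 now on N9 and C3 a methylene end. H3-N9 forms. H3-C3 breaks. C3-C4 rises to a double bond, and C7-C8 rises to a double bond. C4-C7 drops to a single bond, and C8-N9 drops to a single bond.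

The one group changed from one member to the other is the group on C4: 4-acetylphenyl in one, nitro in the other. C4 is itself an atom whose bonds change, and the group stands on it on both sides of each reaction. In the nitro member, the nitrogen of the group is bonded to C4 and carries the two oxygens. In the 4-acetylphenyl member, a ring carbon is bonded to C4, and the acetyl group stands at the opposite position of the ring, away from the atoms whose bonds change.

The reaction energies compared are electronic ones, for the gas phase; one definition serves both members: right-hand side less left-hand side, taken between the reactant and the product, each at its lowest located minimum; lower means further towards the negative; at 1.0 kcal/mol or less apart, two reaction energies are too close to call; the same structures, those optimised at B3LYP-D3(BJ)/def2-SVP, are used at both levels. The reaction energies at B3LYP-D3(BJ)/def2-SVP are 2.2 kcal/mol (the 4-acetylphenyl member) and 2.7 kcal/mol (the nitro member); the two differ by 0.5 kcal/mol: too close to call. At ωB97M-V/def2-TZVP, 2.4 kcal/mol is computed as the reaction energy of the 4-acetylphenyl member, 6.3 kcal/mol as that of the nitro member; the two differ by 3.9 kcal/mol, with the 4-acetylphenyl member the lower. The difference, the nitro member's reaction energy less the 4-acetylphenyl member's, is what a formal exchange would cost or give: the nitro member's reaction forwards together with the 4-acetylphenyl member's backwards. The shifts from B3LYP-D3(BJ)/def2-SVP to ωB97M-V/def2-TZVP are +0.2 kcal/mol (the 4-acetylphenyl member) and +3.6 kcal/mol (the nitro member); the difference between the two changes by 3.4 kcal/mol, from +0.5 kcal/mol to +3.9 kcal/mol. Within the class (163 counted pairs from 135 reactions), a pair's difference changes by a median of 0.7 kcal/mol, against 0.9 kcal/mol for a reaction energy alone, both as sizes; in eight pairs out of ten the change is 1.6 kcal/mol or less; 108 pairs can be ranked at B3LYP-D3(BJ)/def2-SVP, and at ωB97M-V/def2-TZVP the ranking is unchanged in 87, reversed in 3 and lost, as too close, in 18; the pairs counted for the class include this pair. Looking ahead to the next pair of this class, take the difference at ωB97M-V/def2-TZVP to be its value at B3LYP-D3(BJ)/def2-SVP: within 1.6 kcal/mol of that value eight times out of ten; of the 108 ranked pairs the ranking survives in 87; single reaction energies are shifted more, but less than twice as much: 0.9 kcal/mol against 0.7 kcal/mol in the median; whether either level is right in itself, these counts do not say. In this pair the difference changes by 3.4 kcal/mol, outside the rule's 1.6 kcal/mol; and a ranking is possible at ωB97M-V/def2-TZVP (the 4-acetylphenyl member lower) but not at B3LYP-D3(BJ)/def2-SVP.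

How often such an estimate holds was counted on some computed cases of the class; for further cases it may hold less often.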